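Every bond stays in place on both sides of the step, and each drawing reads the same at start and end; that is the ground under your question of what moves in these amides. The step, each time, is a turn around the carbon-nitrogen bond of an N-aryl amide. Here is the pair: `[NH:4]([C:1](=[O:2])[c:9]1[c:8](oc2c(c1)cc(cc2)OC)=[O:5])[c:6]1ccc(c[cH:3]1)C(=O)O`, molecule A, and `c1(ccc(cc1)NC(=[O:18])[NH:15][C:17]1(CCCC1)[C:11](=[O:14])[NH:16][c:13]1nccc[cH:12]1)Br`, molecule B. A neural network potential named OrbMol v2 provided energies and coordinates. At the moving part both drawings share a carbonyl carbon bonded to a nitrogen, and that nitrogen carries a hydrogen and an aromatic ring. They part at the neighbours. In molecule A, C1 sits on C9 of a fused ring ester, whose ring carbonyl C8-O5 lies beside the amide, and N4 bears a benzene ring with a carboxylic acid. In molecule B, C11 sits on C17 of a cyclopentane ring, C17 also carries the urea nitrogen N15, whose carbonyl ends in O18, and N16 bears a pyridine ring with its ring nitrogen bonded to C13.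

Take molecule A first, and follow the groups on the nitrogen. In the starting form C6 of molecule A stands on the side of O2, and in the final form H4 does. The dihedral angle O2-C1-N4-H4 of molecule A is about 180° in the starting form, 112° at the top of the barrier and about 10° in the final form. The torsion angle O2-C1-N4-C6 of molecule A moves from about 0° through -121° at the top of the barrier to about -170°. At the top of the barrier C6 and H4 of molecule A straddle the carbonyl plane and lean away from O2. Now look at the turning bond itself. C1-N4 of molecule A moves from 1.36 Å through 1.43 Å at the top of the barrier to 1.37 Å, and in the starting form the total of the bond angles around N4 of molecule A is 360°, at the top of the barrier about 335°, in the final form 360°. At the top of the barrier C1-O2 of molecule A comes to 1.20 Å; it is 1.22 Å in the starting form and 1.22 Å in the final form. In the starting form H4···O5 of molecule A is 1.9 Å, at the top of the barrier 2.3 Å, in the final form 3.8 Å. The group joined through C9-C1 of molecule A turns as well: the twist about C9-C1 (zero when flat) of molecule A moves from about 0° through about 30° at the top of the barrier to about 50°. The group joined through N4-C6 of molecule A turns as well: the tilt about N4-C6, counted from flat, of molecule A reads about 40° at the top of the barrier, against about 0° in the starting form and about 40° in the final form. Values are gas-phase electronic energy, counted from the starting minimum. The profile passes through a saddle point 19.4 kcal/mol above the start for molecule A. A single starting conformer stands behind each barrier. Counted from the start, the final form of molecule A is 9.6 kcal/mol higher, which leaves a barrier of 9.8 kcal/mol for the way back of molecule A. OrbMol v2 mimics ωB97M-V/def2-TZVPD.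

Molecule B comes next, read in the same order. C13 and H16 of molecule B trade places: C13 is on the side of O14 in the starting form, H16 in the final form. The dihedral angle O14-C11-N16-H16 of molecule B moves from about 180° through 126° at the top of the barrier to about 25°. The dihedral angle O14-C11-N16-C13 of molecule B is about 0° in the starting form, -106° at the top of the barrier and about -175° in the final form. At the top of the barrier both groups on N16 of molecule B lean away from O14, one on each face of the carbonyl plane. C11-N16 of molecule B is 1.36 Å in the starting form, 1.43 Å at the top of the barrier and 1.38 Å in the final form, and the sum of the three bond angles at N16 of molecule B goes from 360° in the starting form to about 340° at the top of the barrier and to 357° in the final form. C11-C17 of molecule B stays at 1.54 Å throughout. In the starting form the distance H16···O18 of molecule B is 1.9 Å, at the top of the barrier 2.1 Å, in the final form 3.5 Å. C17-C11 of molecule B turns as well on the way: the dihedral angle N15-C17-C11-O14 of molecule B reads 169° at the top of the barrier, against about 120° in the starting form and about -150° in the final form. N16-C13 of molecule B turns as well on the way: in the starting form the departure from flat about N16-C13 of molecule B is about 0°, at the top of the barrier about 40°, in the final form about 55°. Its energies begin with a climb of 14.2 kcal/mol to the saddle point for molecule B. The end of molecule B lies 6.9 kcal/mol above the start, and that end faces a barrier of 7.3 kcal/mol for the way back of molecule B.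

Set the pair side by side. From molecule B to molecule A the barrier goes up by 5.2 kcal/mol. Look back at the drawings: a fused ring ester and a benzene ring flank the amide in molecule A, a cyclopentane ring and a pyridine ring in molecule B. These are different molecules, so a gap in barrier need not come from the axis alone. A last word concerns the paths themselves. Each molecule has one located saddle point here, and more may exist.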